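`[H]/[N:9]=[CH:6]/C[CH:3](N)[OH:4]>>N[C:3](C[CH2:6][NH2:9])=[O:4]`

The drawn reactant carries an imine group at one end of a three-carbon chain and, at the other end, a carbon bearing an amino group, a hydroxyl group and a hydrogen; the product is an amide with a primary amine at the far end. Two bonds form, C6-H3 and N9-H4, and two bonds break, C3-H3 and O4-H4. The reacting atoms close a ring of six atoms at the transition state.

The IAO charges on the named atoms, at B3LYP-D3(BJ)/def2-SVP, in e, each at the reactant end of the path, at the transition state and at the product end: H3 0.07, -0.09, 0.10; C3 0.23, 0.34, 0.44; O4 -0.56, -0.59, -0.49; H4 0.33, 0.29, 0.24; N9 -0.42, -0.39, -0.56; C6 0.07, 0.08, -0.11. H3 is the hydrogen that stands on the carbinol carbon in the reactant and on the methylene carbon next to the amine nitrogen in the product, and of the three places it is at the transition state that H3 is most negative: by 0.16 e against the reactant end of the path, by 0.19 e against the product end. C3 is the carbon that holds the amino group and the oxygen O4, the carbonyl carbon of the amide in the product; on the way to the transition state C3 has become more positive by 0.11 e: the largest such shift among the named atoms.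

Once more in the order reactant end of the path, transition state, product end, the bonds that change have these Wiberg orders (IAO basis, at B3LYP-D3(BJ)/def2-SVP): C6-H3 0.00, 0.25, 0.94; N9-H4 0.08, 0.68, 0.90; C3-H3 0.92, 0.54, 0.00; O4-H4 0.79, 0.21, 0.02; C3-O4 0.99, 1.32, 1.70; C6-N9 1.96, 1.52, 1.03. O4-H4 is the hydroxyl bond of the reactant, and C6-H3 joins the travelling hydrogen to the imine carbon; at the transition state O4-H4, which breaks, has gone through 75% of its change in bond order, the most among the bonds that form or break, and C6-H3, which forms, through 27%, the least. Over the bonds that form or break (C6-H3, N9-H4, C3-H3 and O4-H4), and not over those that only change their order, the synchronicity at the transition state comes to 0.75; at 1 all of them would have gone through the same share of their change in bond order. Added up over the changing bonds that end at one atom, the Wiberg orders at the reactant end of the path, at the transition state and at the product end come to: H3 (C6-H3 and C3-H3): 0.92, 0.79, 0.94, lowest at the transition state; C3 (C3-H3 and C3-O4): 1.91, 1.86, 1.70, at the transition state neither lowest nor highest by as much as 0.10. Lowest at the transition state, by 0.10 or more against both ends, in 95, neither lowest nor highest by that much in 5, highest in 0: that is how the sum of the orders of an atom's changing bonds stands in every 100 named atoms, in the steps computed for this set as this one was, that have two or more such bonds and are more negative at the transition state than at either end of the path; H3 is among the 95 with the lowest sum at the transition state. For this double hydrogen shift from the hydroxyl-bearing carbon and its oxygen to the imine group, the calculation gives a barrier of 51.4 kcal/mol in electronic energy above the minimum at the reactant end of the path at ωB97M-V/def2-TZVP//B3LYP-D3(BJ)/def2-SVP in the gas phase.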